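Start with the drawing, as you would at the hood: `Br[C:9]([CH:3]=[CH2:6])=[CH2:8].FC[CH:4]=[O:1]>>FC[C@H:4]1[CH2:6][CH:3]=[C:9](Br)[CH2:8][O:1]1`. The aldehyde `[O:1]=[CH:4]CF` has a fluoromethyl group on C4, the carbonyl carbon. The diene `[CH2:6]=[CH:3][C:9](=[CH2:8])Br` has a bromine on C9, and the second diene, `[CH2:6]=[CH:3][C:9](=[CH2:8])O[Si](C)(C)C`, has a trimethylsiloxy group on that same atom. Apart from that one group, the two reactions are drawn alike. C9 gets no new bond of its own. It stands next to C8, the methylene end that picks up O1, and C3 stands between it and C6, the methylene end that picks up C4. Two bonds form, C6-C4 and C8-O1, and a ring of six atoms closes with the group still on C9. In that ring C3-C9 rises to a double bond, while C6-C3, C9-C8 and C4-O1 each drop to a single bond.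

The forecaster reasoned that the oxygen of the trimethylsiloxy group would feed its lone pair into the diene. It reasoned that this would make the diene a stronger nucleophile toward the aldehyde. The forecaster argued that bromine would give the diene no such push. The forecaster expected the more electron-rich diene to meet the lower barrier. The forecaster thought that pairing C8 with the carbonyl oxygen would limit the advantage of the trimethylsiloxy group, but that it would not cancel it. The forecaster expected the trimethylsiloxy member to have the lower barrier, and it guessed a figure for the gap.

Here the level is ωB97M-V/def2-TZVP//B3LYP-D3(BJ)/def2-SVP in the gas phase, energies are told in electronic energy and a barrier is measured from the separated molecules, save where something else is named. The blind forecast that the trimethylsiloxy member would have the lower barrier does not hold: the barrier in electronic energy above the separated molecules at ωB97M-V/def2-TZVP//B3LYP-D3(BJ)/def2-SVP in the gas phase for the trimethylsiloxy member, 25.4 kcal/mol, is higher than that for the bromo member, 23.3 kcal/mol. On the size of the gap, the blind forecast of 3.0 kcal/mol for the gap by which the trimethylsiloxy member would lie below the other, both barriers taken in electronic energy above the separated molecules at ωB97M-V/def2-TZVP//B3LYP-D3(BJ)/def2-SVP in the gas phase, came out 5.1 kcal/mol too large. Member against member, the barrier in electronic energy above the separated molecules at ωB97M-V/def2-TZVP//B3LYP-D3(BJ)/def2-SVP in the gas phase of the trimethylsiloxy member lies 2.1 kcal/mol above that of the bromo member. A second pair of barriers belongs to the geometries themselves: the barrier in electronic energy above the separated molecules at B3LYP-D3(BJ)/def2-SVP in the gas phase for the bromo member, 17.0 kcal/mol, and that for the trimethylsiloxy member, 17.7 kcal/mol, are about the same.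

Now to the transition states of the two members, both endo, with the reacting atoms in a ring of six. The group on C9 stands next to C8. The bond to ask about next is C8-O1. C8-O1 at the transition state of the trimethylsiloxy member, 2.11 Å, is longer than that bond at the transition state of the bromo member, 2.04 Å. Then comes the other new bond: C6-C4 at the transition state of the trimethylsiloxy member, 1.98 Å, is shorter than that bond at the transition state of the bromo member, 2.03 Å. The bond orders are of Wiberg's kind, in the IAO basis, at B3LYP-D3(BJ)/def2-SVP. Reading those orders, C6-C4 is further along than C8-O1 at the transition state of the trimethylsiloxy member. Across the pair, the two members are about the same in the share of its change in bond order that C6-C4 has made and the share of its change in bond order that C8-O1 has made, all at the transition state. Along the path, the transition state is central in both members. At the end of the step, the reaction energy in electronic energy between the separate, relaxed molecules of the two sides at ωB97M-V/def2-TZVP//B3LYP-D3(BJ)/def2-SVP in the gas phase for the bromo member, -30.9 kcal/mol, is lower than that for the trimethylsiloxy member, -29.2 kcal/mol.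

Which distance at the transition state goes along with the barrier in this pair?

In this pair the lower barrier in electronic energy above the separated molecules at ωB97M-V/def2-TZVP//B3LYP-D3(BJ)/def2-SVP in the gas phase goes with the shorter C8-O1 distance at the transition state.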